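Student: When `CCc1ccco1` meets `CN=O`, in how many ways can the two join, and what does the calculation say about each way?

Tutor: Let us begin with what all the ways share, reading it off the drawings. In `CC[c:6]1o[cH:5][cH:7][cH:8]1` the five-membered ring holds one oxygen, bonded to C5 and to C6. C6 carries the ethyl group and C5 carries a hydrogen. C7 stands next to C5, and C8 stands next to C6. The other molecule, `C[N:2]=[O:9]`, has a methyl group on N2, and N2 is double bonded to O9. In every path two bonds form, one from N2 and one from O9, and they go to C5 and C6, one to each carbon. In the same step C7-C8 rises to a double bond, while C5-C7, C6-C8 and N2-O9 each drop to a single bond. At each transition state the reacting atoms form a ring of six atoms.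

Now the fork. Which carbon takes the nitrogen? On the ortho paths C6-N2 and C5-O9 form. On the meta paths C5-N2 and C6-O9 form. Each of these pairs of bonds then goes by two names, endo and exo. The endo ortho path leads to `CC[C@@]12C=C[C@@H](ON1C)O2` and the exo ortho path to `CC[C@]12C=C[C@H](ON1C)O2`, while the endo meta path leads to `CC[C@@]12C=C[C@@H](O1)N(C)O2` and the exo meta path to `CC[C@]12C=C[C@H](O1)N(C)O2`. That makes four paths. The endo and exo products of each pair are drawn as mirror images, but the hand drawn is arbitrary: each path gives both enantiomers. How long are the new bonds at each transition state, how high is each barrier, and how far apart do the barriers lie?

A word on terms before we follow them: by bond order is meant the Wiberg bond order in the IAO basis, at B3LYP-D3(BJ)/def2-SVP.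

Take the endo ortho path. Its optimised structure has lengths of 1.68 Å for C6-N2 and 2.04 Å for C5-O9 at the transition state of the endo ortho path, with a synchronicity of 0.70 at the transition state of the endo ortho path. On average the two forming bonds stand at 57% of their change in bond order at the transition state of the endo ortho path.

The endo meta path exchanges the places of N2 and O9 on the ring. Its structure shows lengths of 1.68 Å for C5-N2 and 2.07 Å for C6-O9 at the transition state of the endo meta path, with a synchronicity of 0.66 at the transition state of the endo meta path. On average the two forming bonds stand at 55% of their change in bond order at the transition state of the endo meta path.

The exo ortho path makes the bonds of the endo ortho path under its other name. Here the calculation finds lengths of 1.75 Å for C6-N2 and 2.12 Å for C5-O9 at the transition state of the exo ortho path, with a synchronicity of 0.75 at the transition state of the exo ortho path. On average the two forming bonds stand at 54% of their change in bond order at the transition state of the exo ortho path.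

That leaves the exo meta path, which has lengths of 1.79 Å for C5-N2 and 2.12 Å for C6-O9 at the transition state of the exo meta path, with a synchronicity of 0.75 at the transition state of the exo meta path. On average the two forming bonds stand at 50% of their change in bond order at the transition state of the exo meta path.

How high is each barrier? The level is ωB97M-V/def2-TZVP//B3LYP-D3(BJ)/def2-SVP in the gas phase and the energies are given in electronic energy, unless something else is named; a barrier is counted from the separated molecules. In rising order of the barrier in electronic energy above the separated molecules at ωB97M-V/def2-TZVP//B3LYP-D3(BJ)/def2-SVP in the gas phase: the endo meta path, 16.2 kcal/mol, and the endo ortho path, 16.7 kcal/mol, about the same; the exo meta path, 19.8 kcal/mol; the exo ortho path, 22.1 kcal/mol.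

Look at the two endo paths side by side. The barrier in electronic energy above the separated molecules at ωB97M-V/def2-TZVP//B3LYP-D3(BJ)/def2-SVP in the gas phase of the endo meta path and that of the endo ortho path lie 0.5 kcal/mol apart, which counts as about the same. The endo meta path and the endo ortho path lie too close to name a winner.

Now set the exo meta path beside the endo meta path: the barrier in electronic energy above the separated molecules at ωB97M-V/def2-TZVP//B3LYP-D3(BJ)/def2-SVP in the gas phase of the exo meta path lies 3.6 kcal/mol above that of the endo meta path. Then put the exo ortho path in its place: the barrier in electronic energy above the separated molecules at ωB97M-V/def2-TZVP//B3LYP-D3(BJ)/def2-SVP in the gas phase of the exo ortho path lies 5.9 kcal/mol above that of the endo meta path.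

And what of the products of the four paths, counted against the two starting molecules? In rising order of the reaction energy in electronic energy between the separate, relaxed molecules of the two sides at ωB97M-V/def2-TZVP//B3LYP-D3(BJ)/def2-SVP in the gas phase: the endo meta path, -9.5 kcal/mol, and the exo meta path, -9.5 kcal/mol, about the same; the endo ortho path, -6.7 kcal/mol, and the exo ortho path, -6.7 kcal/mol, about the same.

Does the reaction energy go along with the barrier here?

Among the four paths, in two of the three pairs that differ in both, the lower barrier in electronic energy above the separated molecules at ωB97M-V/def2-TZVP//B3LYP-D3(BJ)/def2-SVP in the gas phase goes with the lower reaction energy between the separate, relaxed molecules of the two sides, in the other one with the higher: the two do not go one way together; in two further pairs the barrier differs though the reaction energy does not.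

Back to the transition states now. Which of the two new bonds has come further at each one? On the endo paths, C6-N2 is further along than C5-O9 at the transition state of the endo ortho path, and at the transition state of the endo meta path, C5-N2 is further along than C6-O9. On the exo paths, at the transition state of the exo ortho path, C5-O9 is less advanced than C6-N2, and at the transition state of the exo meta path, C6-O9 is less advanced than C5-N2.

One last question: where does each transition state stand along its own path? The transition state is central in all four paths.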